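In `[CH:3](N[C@H](NC(OC(C)(C)C)=O)C(=O)Nc1nc(cs1)-c1cc(n(c1C)C)C)C(C)C.[CH2:8]=[CH:4]C#N>>[CH2:8]([C@H:3](N[C@H](NC(=O)OC(C)(C)C)C(=O)Nc1scc(n1)-c1c(C)n(C)c(c1)C)C(C)C)[CH:4]C#N`, C3 is drawn as a radical centre that carries one hydrogen, an isopropyl group and an amine nitrogen linking it to the rest of the substrate; C8 is the terminal methylene carbon of the acrylonitrile, and C4 carries one hydrogen and the cyano group. The drawing shows an addition of a carbon radical to an alkene that carries an acceptor group. The C3-C8 bond forms and C8-C4 turns into a single bond; in the product the radical centre is drawn on C4.

The forecaster reasoned that the nitrogen lone pair would make the radical at C3 strongly nucleophilic. The cyano group should lower the acceptor orbital of the alkene, and this polar match should lower the barrier. The branched isopropyl group should hinder the approach somewhat, and part of the stabilisation by nitrogen should be lost at the transition state. The forecaster assumed that the acrylonitrile would bind to the large substrate through stacking or other weak contacts. It reasoned that much of that contact would be given up at the transition state, which would add to the barrier. The forecaster pictured an early transition state with a long forming bond, since the radical should be stabilised but nucleophilic.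

The optimised transition state has a C3-C8 separation of 2.34 Å at the saddle point. The forecast of 2.32 Å for C3-C8 turned out 0.02 Å too short. For the alkene carbons, the calculation shows C8-C4 measuring 1.33 Å at the reactant end, then C8-C4 at 1.36 Å at the transition state, then C8-C4 at 1.49 Å at the product end. The new bond appears as C3-C8 at 1.55 Å at the product end.

For the energies, gas-phase electronic energy is meant, measured from the complex of the two partners. The neural network potential OrbMol v2 produced geometries and energies. This step has a barrier of 2.6 kcal/mol. The blind forecast of 7.5 kcal/mol for the barrier was 4.9 kcal/mol too high. The calculation pairs this with a reaction energy of -20.6 kcal/mol, from one end of the path to the other. Only one starting arrangement and conformer of the partners was followed. The potential imitates ωB97M-V in def2-TZVPD.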